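`N[c:6]1[nH][cH:2][cH:4][cH:7]1`

Which bonds have to be made and broken between C6, C2, C4 and C7 in `N[c:6]1[nH][cH:2][cH:4][cH:7]1>>N[C:6]12N[CH:2]1[CH:4]=[CH:7]2`? In this step, as in every member of its class, a carbon-carbon bond forms, an aromatic carbon-carbon bond becomes a double bond, two aromatic carbon-carbon bonds become single bonds and two aromatic carbon-nitrogen bonds become single bonds; the members are steps that start from one molecule, all from two public data sets and recomputed here. In the steps of one class the same bonds change and the same ones share an atom; the members have at most 9 non-hydrogen atoms.

The reactant `N[c:6]1[cH:7][cH:4][cH:2][nH]1` is an aminopyrrole, a five-membered ring of four carbons and one nitrogen. The ring nitrogen carries a hydrogen and is bonded to C6 and C2. C6 carries the amino group and has no hydrogen, while C2, C4 and C7 each carry one hydrogen. Drawn with localised bonds, the ring has double bonds at C6-C7 and C2-C4 and a single bond at C7-C4.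

The one bond to be made is C6-C2, which joins the two carbons flanking the ring nitrogen. No bond is broken outright. C6-C7 drops to a single bond, C2-C4 drops to a single bond, and C7-C4 rises to a double bond.

The product `N[C:6]12[CH:7]=[CH:4][CH:2]1N2` is bicyclic: a three-membered ring of two carbons and the nitrogen shares an edge with a four-membered ring of carbons. C6 now bears the amino group, the ring nitrogen, C2 and C7. C2 bears a hydrogen, the ring nitrogen, C6 and C4. C4 and C7 are the two ends of the new double bond, each with one hydrogen.

The two barriers told here count from the minimum at the reactant end of the path; in this class one molecule passes through the saddle point; all at B3LYP-D3(BJ)/def2-SVP in the gas phase, the geometries and harmonic frequencies too. Zero-point energy is what a molecule's vibrations keep at absolute zero; a barrier takes in its change from starting point to saddle point. With zero-point energy the barrier of this step reads 95.6 kcal/mol, in electronic energy 98.7 kcal/mol: they differ by the correction, -3.1 kcal/mol. Over 58 counted steps of the class: a median correction of -2.4 kcal/mol, -2.9 kcal/mol to -1.6 kcal/mol for four in five; this step's correction lies under that range. An estimate for a further step of the class: its electronic barrier with 2.4 kcal/mol taken off, give or take 0.8 kcal/mol; at least four counted steps in five bear that out. Tried on this step: 98.7 kcal/mol with 2.4 kcal/mol taken off comes to 96.3 kcal/mol; the calculation gives 95.6 kcal/mol: 0.7 kcal/mol off, inside the margin; the margin is the greater distance from the median to an end of the range, so a step past the end nearer the median may still fall inside it.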